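`CCC(=O)[C@H:3]1[C:8](=O)[O:4][C:2]1=C(C)C`

The question asks which bonds between which labelled atoms change in this step, and where its barrier stands within its class. In the drawn reactant, C3 carries a hydrogen and a propanoyl group, and C2 is doubly bonded to a carbon bearing two methyl groups: `CCC(=O)[C@H:3]1[C:8](=O)[O:4][C:2]1=C(C)C>>CCC(=O)[CH:3]=[C:8]=O.CC(C)=[C:2]=[O:4]`. As drawn, from left to right, this step is a [2+2] cycloreversion of a 4-alkylidene beta-lactone to two ketenes. The reactant `CCC(=O)[C@H:3]1[C:8](=O)[O:4][C:2]1=C(C)C` has a ring of four atoms, C3, C8, O4 and C2, in which C8 is a carbonyl carbon joined to O4, and O4 is the ring oxygen joined to C2. C3 is the stereocentre of the reactant. Two bonds break, and they stand opposite each other in the ring: C3-C2 breaks and C8-O4 breaks. C3-C8 rises to a double bond, and O4-C2 rises to a double bond. The product `CCC(=O)[CH:3]=[C:8]=O` is a ketene with the propanoyl group and a hydrogen on C3, and with C8 as its central carbon. The product `CC(C)=[C:2]=[O:4]` is a ketene in which C2 is the central carbon, doubly bonded to O4 and to the carbon bearing the two methyl groups. The geometries are those optimised in the gas phase, and a solvent model enters by single-point energies on them; the zero of every barrier is the reactant at its lowest located minimum; barriers are told in electronic energy, at B3LYP-D3(BJ)/def2-SVP. From the gas phase to a conductor-like polarizable continuum model of toluene this step's barrier goes from 48.9 kcal/mol to 46.7 kcal/mol; that makes a shift of -2.2 kcal/mol. With 55 steps of this class counted, the shifts centre on a median of -2.5 kcal/mol, with eight of ten inside -3.6 kcal/mol to -1.5 kcal/mol; this step belongs to those counted and lies within that span. As for a further step of this class, the barrier in the conductor-like model of toluene is estimated as the one in the gas phase less 2.5 kcal/mol, plus or minus 1.1 kcal/mol (so far does the span reach from its median); no error of a continuum model is in that margin, only the spread of the shift. This step's barrier by the rule is 48.9 kcal/mol less 2.5 kcal/mol, which is 46.4 kcal/mol; the barrier computed in the conductor-like model of toluene is 46.7 kcal/mol, a distance of 0.3 kcal/mol, inside the margin; without the 2.5 kcal/mol of the rule the gap is 2.2 kcal/mol.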